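`Fc1cccc(C[S@H+:2][SiH2-:9])c1`

The bond Si9-H2 has to be made and the bond S2-H2 has to be broken in `Fc1cccc(C[S@H+:2][SiH2-:9])c1>>Fc1cccc(C[S:2][SiH3:9])c1`. On the left, S2 carries H2, Si9 and the methylene group attached to the fluorinated benzene ring, and it bears a formal positive charge. Si9 holds two other hydrogens and bears a formal negative charge. On the right, the formal charges are gone: S2 is joined to the methylene carbon and to Si9, and Si9 carries three hydrogens, the former H2 among them.

The step drawn here, read from left to right, is a shift of a hydrogen from sulfur to silicon in the Lewis adduct of a silylene with a single thiol molecule, the second half of the insertion into the S-H bond, computed in the gas phase.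

The saddle point and the minima on both sides were optimised at B3LYP-D3(BJ)/def2-SVP. Every other level in this account is a single point on those structures.

How high is the barrier for moving H2 from S2 to Si9? The setting, unless another is named: electronic energy, B3LYP-D3(BJ)/def2-SVP, the gas phase, with a barrier measured from the reactant at its lowest located minimum. For this shift, the calculation arrives at a barrier of 15.7 kcal/mol at B3LYP-D3(BJ)/def2-SVP in the gas phase, in electronic energy, above the reactant at its lowest located minimum.

What does another basis set make of this saddle point? The next level keeps the name of the functional and changes the basis set, and its result is a barrier of 17.1 kcal/mol at B3LYP-D3(BJ)/def2-TZVP//B3LYP-D3(BJ)/def2-SVP in the gas phase, in electronic energy, above the reactant at its lowest located minimum.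

And with another functional and another basis set at once? Here the computed value is a barrier of 17.1 kcal/mol at M06-2X/6-311+G(d,p)//B3LYP-D3(BJ)/def2-SVP in the gas phase, in electronic energy, above the reactant at its lowest located minimum.

What lies between the two ends of the step, the adduct and the neutral product `Fc1cccc(CS[SiH3])c1`? The starting level places there a reaction energy of -44.1 kcal/mol at B3LYP-D3(BJ)/def2-SVP in the gas phase, in electronic energy, between the reactant and the product, each at its lowest located minimum. With the other basis set, the figure is a reaction energy of -44.2 kcal/mol at B3LYP-D3(BJ)/def2-TZVP//B3LYP-D3(BJ)/def2-SVP in the gas phase, in electronic energy, between the reactant and the product, each at its lowest located minimum. Next comes a reaction energy of -46.6 kcal/mol at M06-2X/6-311+G(d,p)//B3LYP-D3(BJ)/def2-SVP in the gas phase, in electronic energy, between the reactant and the product, each at its lowest located minimum.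

One question remains: how far does each single-point barrier stand from the barrier of the level that supplied the structures? Taking the levels in the same order, set against B3LYP-D3(BJ)/def2-SVP, B3LYP-D3(BJ)/def2-TZVP//B3LYP-D3(BJ)/def2-SVP raises the barrier, counted from the reactant at its lowest located minimum, by 1.4 kcal/mol; both barriers are in electronic energy in the gas phase. For the remaining level, set against B3LYP-D3(BJ)/def2-SVP, M06-2X/6-311+G(d,p)//B3LYP-D3(BJ)/def2-SVP raises the barrier, counted from the reactant at its lowest located minimum, by 1.4 kcal/mol; both barriers are in electronic energy in the gas phase.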